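Note to self, reading the groups off the drawing: `CC(C)(C)/[CH:6]=[CH:9]/C(=[OH+])[CH:1]=[CH2:3]>>CC(C)(C)[C@H:6]1[CH2:3][CH+:1]C(O)=[CH:9]1`. On the left, C6 carries a tert-butyl group and one hydrogen, and it is double-bonded to C9. C9 has one hydrogen and is bonded to the central carbon, which carries the protonated carbonyl oxygen, so the formal plus charge of the reactant stands on oxygen. On the other side of that central carbon sits C1, with one hydrogen, double-bonded to C3, and C3 is a bare methylene end. The chain therefore reads C6, C9, central carbon, C1, C3: two carbon-carbon double bonds, one on each side of the protonated carbonyl. One end of this five-carbon chain is the unsubstituted methylene, and the other bears the tert-butyl group. The double bond between C6 and C9 is drawn trans.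

Now the right-hand side, `CC(C)(C)[C@@H:6]1[CH:9]=C(O)[CH+:1][CH2:3]1`, which has a ring of five carbons. Setting the two drawings against each other, C3-C6 forms, and that is the one new bond: it joins the methylene end to the carbon with the tert-butyl group and closes the chain into the ring. C3-C1 drops to a single bond, and C9-C6 drops to a single bond. Nothing breaks, and no hydrogen moves: the oxygen keeps its proton as a hydroxyl group on the central carbon, and C3 still has its two hydrogens, now as a ring methylene. The central carbon is double-bonded to C9 in the product, and the formal plus charge stands on C1, right beside it. C6 is now a stereocentre, holding its hydrogen, the tert-butyl group, C3 and C9.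

Each number in a solvent rests on single points at the gas-phase geometries, in electronic energy at B3LYP-D3(BJ)/def2-SVP, and is set against the gas phase; the barrier is counted from the minimum at the reactant end of the path; up to 0.5 kcal/mol counts as about the same. For this ring closure the calculation finds a barrier of 20.3 kcal/mol in the gas phase. In acetonitrile the conductor-like model lowers the barrier by 1.7 kcal/mol and SMD lowers it by 2.9 kcal/mol. In toluene the conductor-like model lowers the barrier by 1.0 kcal/mol and SMD lowers it by 1.6 kcal/mol. Acetonitrile leaves the barrier 0.7 kcal/mol below where toluene leaves it, both in the conductor-like model. Charges are IAO charges. The labelled atoms are the four carbons C1, C3, C6 and C9 of the two drawn double bonds: at them C3-C6 forms, C3-C1 drops to a single bond and C9-C6 drops to a single bond. At the transition state the labelled atoms bear 0.20 e less charge, signs aside, than at the reactant end of the path. In every 100 steps computed alike whose labelled atoms bear over 0.10 e less charge, signs aside, at the transition state, acetonitrile in the conductor-like model lowers the barrier in 31, raises it in 31 and leaves it about the same in 38: this step belongs to the 31 with the lower barrier; in SMD acetonitrile lowers this step's barrier.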